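Look at the two molecules you start with, `c1csc([C:8]#[N+:4][O-:1])c1` and `COC[CH:6]=[S:3]`. Which groups sit on the reacting atoms? C8 carries a thiophene ring and is triple-bonded to N4. N4 bears the positive formal charge, and the O1 attached to it bears the negative one. In the partner, C6 carries one hydrogen and a methoxymethyl group, and it is double-bonded to S3.

Here is the step as drawn: `c1csc([C:8]#[N+:4][O-:1])c1.COC[CH:6]=[S:3]>>COC[C@@H:6]1[O:1][N:4]=[C:8](c2cccs2)[S:3]1`. As drawn, from left to right, this step is a 1,3-dipolar cycloaddition of a nitrile oxide to a thiocarbonyl group. What must change? C8-S3 and O1-C6 form, so a ring of five atoms closes through O1, N4, C8, S3 and C6. S3-C6 drops to a single bond, and N4-C8 drops from a triple to a double bond.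

So how high is the barrier? And which number do you call the barrier, when one saddle point can be quoted in several ways? What does each choice of energy do, and what does the choice of starting point do?

Let us fix a convention: what follows is electronic energy at ωB97M-V/def2-TZVP on geometries from B3LYP-D3(BJ)/def2-SVP in the gas phase, with each barrier counted from the separated molecules, wherever nothing else is named. You begin with a barrier of 2.5 kcal/mol above the separated molecules, in electronic energy at ωB97M-V/def2-TZVP//B3LYP-D3(BJ)/def2-SVP in the gas phase. Take zero-point energy next, and you have a barrier of 3.2 kcal/mol above the separated molecules, in electronic energy with zero-point energy at ωB97M-V/def2-TZVP//B3LYP-D3(BJ)/def2-SVP in the gas phase.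

What comes after that? The enthalpy of activation is the enthalpy of the saddle point minus that of the starting molecules, with the thermal terms included alongside the electronic and zero-point energy. For this step the calculation finds a barrier of 2.9 kcal/mol above the separated molecules, in enthalpy at ωB97M-V/def2-TZVP//B3LYP-D3(BJ)/def2-SVP in the gas phase.

Now free energy. Here you meet a barrier of 15.2 kcal/mol above the separated molecules, in free energy (harmonic, 1 atm) at ωB97M-V/def2-TZVP//B3LYP-D3(BJ)/def2-SVP in the gas phase. And if you treat the low vibrational modes differently? Then you have a barrier of 16.5 kcal/mol above the separated molecules, in free energy (low modes after Grimme, 1 atm) at ωB97M-V/def2-TZVP//B3LYP-D3(BJ)/def2-SVP in the gas phase.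

What about the standard state? Switch it, and the harmonic treatment gives a barrier of 13.3 kcal/mol above the separated molecules, in free energy (harmonic, 1 M) at ωB97M-V/def2-TZVP//B3LYP-D3(BJ)/def2-SVP in the gas phase. The treatment after Grimme, on that same standard state, gives a barrier of 14.7 kcal/mol above the separated molecules, in free energy (low modes after Grimme, 1 M) at ωB97M-V/def2-TZVP//B3LYP-D3(BJ)/def2-SVP in the gas phase.

From where have you been counting? So far, from the separated molecules. Is there a second starting point? Yes: the saddle point also has a barrier of 8.1 kcal/mol above the complex of the two partners, in electronic energy at ωB97M-V/def2-TZVP//B3LYP-D3(BJ)/def2-SVP in the gas phase. In free energy, you get a barrier of 10.8 kcal/mol above the complex of the two partners, in free energy (harmonic, 1 M) at ωB97M-V/def2-TZVP//B3LYP-D3(BJ)/def2-SVP in the gas phase.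

Where does the step lead? It leads to the five-membered ring of `COC[C@@H]1ON=C(c2cccs2)S1`. The step has a reaction energy that comes to -35.8 kcal/mol between the minima at the two ends of the path, in electronic energy at B3LYP-D3(BJ)/def2-SVP in the gas phase. It also has a reaction energy that comes to -45.6 kcal/mol between the minima at the two ends of the path, in electronic energy at ωB97M-V/def2-TZVP//B3LYP-D3(BJ)/def2-SVP in the gas phase.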